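Start at the reactant end of the path, where every bond is still as drawn and nothing has begun to move: `CC[C:7]1=[CH:8][C:10](=[O:9])[C:5](=[O:6])[O:1]1>>CC[C:7]([CH:8]=[C:10]=[O:9])=[O:1].[C-:5]#[O+:6]`. The step drawn here, read from left to right, is a loss of carbon monoxide from a furan-2,3-dione to an alpha-oxoketene.

On the left stands one molecule, `CC[C:7]1=[CH:8][C:10](=[O:9])[C:5](=[O:6])[O:1]1`, with a five-membered ring made of O1, C5, C10, C8 and C7. Walk round that ring from the oxygen. O1 is bonded to the carbonyl carbon C5, which carries O6 as its double-bonded oxygen. C5 is bonded in turn to C10, a second carbonyl carbon, which carries O9. The two carbonyl groups therefore stand side by side, the one on C5 being that of an ester and the one on C10 that of a ketone. C10 is bonded to C8, the one ring carbon with a hydrogen on it, and C8 is double-bonded to C7. C7 is joined back to O1 and carries the ethyl group. That ethyl group is the one alkyl group in the molecule, and it stands on a neighbour of O1, two bonds away from C5.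

On the right stand two molecules: the open-chain ketene `CCC(=O)C=C=O` and carbon monoxide `[C-:5]#[O+:6]`. The reactant and the ketene carry no formal charges, whereas carbon monoxide is drawn with a negative charge on C5 and a positive one on O6.

To get from left to right, take C5 out of the ring with O6 still on it. Two bonds break for that, O1-C5 and C5-C10, and both of them are bonds to C5. No new bond forms between atoms that were apart, and the remaining changes are changes of order between atoms already joined. O1-C7 rises to a double bond, which turns O1 into the ketone oxygen on C7. C5-O6 rises to a triple bond. C10-C8 rises to a double bond, and C8-C7 drops to a single bond. In the ketene, C7 still carries the ethyl group, C8 still carries its hydrogen and stands between the ketone carbon C7 and the ketene carbon C10, and C10 still carries O9.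

Energies are electronic, at B3LYP-D3(BJ)/def2-SVP in the gas phase, counted from the minimum at the reactant end of the path; how far a bond has come means the share made of its change in Wiberg bond order between the path's two ends. The barrier comes to 27.0 kcal/mol, the reaction energy to +17.4 kcal/mol. The saddle point in numbers: O1-C5 2.06 Å (bond order 0.26) and C5-C10 2.05 Å (bond order 0.38). On the mean the two breaking bonds have come 65% of their way at the saddle point; the 158 steps of its class computed alike show a median of 69%, eight of ten between 65% and 74%: this step lies at the lower edge of that span, within a point of its end. Up to a reaction energy of +18.8 kcal/mol, their median, these steps make up the less uphill half, with saddle points at a median of 67%; the other half at 72%: in this class the bonds have come less far at the saddle points of the less uphill steps; this step is of the less uphill half. Three classes computed alike, in the order of their median reaction energies, each with that median and with the median of how far the bonds have come at its saddle points: 67 steps of the kind a diimide reduction of an alkyne: -89.5 kcal/mol, 15%; 142 steps of the kind a loss of carbon dioxide from a beta-lactone ([2+2] cycloreversion to an alkene): -14.7 kcal/mol, 59%; this step's own class, 158 steps: +18.8 kcal/mol, 69%. In 78 of every 100 steps of this step's class the bond that stands in O1-C5's place is further along at the saddle point than the one in C5-C10's, in 0 the other way round; in 22 the two are level or no call can be made; in this step O1-C5 is the further along. A next step of this step's class has 5 points to allow for around the class's median: eight of ten or more of its steps keep within that; less far the less uphill that next step is.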